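What has to happen to the bonds in this step, `CO[C:8](=O)[C@@:3]1(C)[CH:6]=[CH:4][CH:1]=[CH:9]1>>CO[C:8](=O)[C@@H:6]1[C:3](C)=[CH:9][CH:1]=[CH:4]1`, and how high is its barrier?

C8-C6 has to be made and C8-C3 has to be broken. As drawn, from left to right, this step is a [1,5]-sigmatropic shift of an acyl group around a cyclopentadiene ring.

Take the ring of the reactant. It has five carbons, and in ring order they are C3, C6, C4, C1 and C9. C3 is the saturated ring carbon: it carries no hydrogen, and its two substituents are a methyl group and the ester group. The ring's two double bonds are C6-C4 and C1-C9, joined through the single bond C4-C1. Each of C6, C4, C1 and C9 carries one hydrogen.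

C8 is the carbonyl carbon of the ester group. It bears a doubly bonded oxygen and a methoxy group, and it keeps both through the step. Its partner in the ring changes from C3 to C6, and these two ring atoms are bonded to each other in the reactant and in the product. The methyl group stays on C3.

The ring's double bonds change places in the same step: C3-C9 rises to a double bond, and C4-C1 rises to a double bond, while C6-C4 drops to a single bond, and C1-C9 drops to a single bond.

What is new in the product is the saturated carbon C6, which bears the ester group and one hydrogen, and C3, which now bears its methyl group on a double bond.

Both barriers are electronic energies in the gas phase, counted from the reactant at its lowest located minimum, on geometries from B3LYP-D3(BJ)/def2-SVP. At B3LYP/def2-SVP this step's barrier is 27.4 kcal/mol, at B3LYP-D3(BJ)/def2-SVP 27.9 kcal/mol: a move by +0.5 kcal/mol. That move has a median of +0.4 kcal/mol in its class (136 steps computed alike) and runs from -0.3 kcal/mol to +1.2 kcal/mol in eight of ten: this step lies inside that span. The class's median move, +0.4 kcal/mol, is small: what counts on a next step of this class computed alike is the allowance: the barrier at B3LYP/def2-SVP with the median added came within 0.8 kcal/mol of the barrier at B3LYP-D3(BJ)/def2-SVP in eight of ten or more of these steps. This step's own sum, 27.8 kcal/mol, misses its barrier at B3LYP-D3(BJ)/def2-SVP by 0.1 kcal/mol: within the allowance; without the median added the miss is 0.5 kcal/mol; this step is itself among the 136 steps counted.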